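The bonds to name are all in this drawing: `CC[C@@:3]1(c2cccc([N+](=O)[O-])c2)[CH2:8][C:6](=O)[O:2]1>>CC[C:3](c1cccc([N+](=O)[O-])c1)=[O:2].O=[C:6]=[CH2:8]`. Which ones have to go? C8-C3 breaks and O2-C6 breaks. Which ones have to gain? C8-C6 rises to a double bond, and C3-O2 rises to a double bond. As drawn, from left to right, this step is a [2+2] cycloreversion of a beta-lactone to a ketene and a carbonyl compound.

Now look at what you have on the board. The reactant is a four-membered ring. C3 carries an ethyl group and a phenyl ring with a nitro group in the meta position, C8 is a methylene carbon, and C6 holds the carbonyl oxygen. The two bonds that break lie on opposite sides of the ring. Do they stretch evenly, or does one run ahead of the other? And what happens to the charge on the ring atoms along the way?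

Before we answer, a word on terms: the bond orders are of Wiberg's kind, in the IAO basis and the charges are IAO charges, at B3LYP-D3(BJ)/def2-SVP. You begin with a C8-C3 distance of 1.55 Å at the reactant end of the path and an O2-C6 distance of 1.37 Å. The saddle point, with a single imaginary frequency of 394i cm-1, has C8-C3 at 2.41 Å and O2-C6 at 1.63 Å at the transition state. How far has each bond come? In the calculation, the bond order of C8-C3 at the transition state, 0.29, is smaller than that of O2-C6, 0.59. Put as progress, C8-C3 has covered 71% of the way to its product bond order at the transition state, and O2-C6 has covered 43% of the way to its product bond order. C8-C3 is further along than O2-C6 at the transition state.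

And the two bonds heading for double bonds? The same structure carries a bond order of 1.37 for C8-C6 at the transition state and a bond order of 1.28 for C3-O2.

What about the charges at the ends of C8-C3? The calculation has C8 with a charge of -0.33 e at the reactant end of the path and C8 with a charge of -0.45 e at the transition state. Its partner atom shows C3 with a charge of 0.23 e at the reactant end of the path and C3 with a charge of 0.35 e at the transition state.

Where does this saddle lie between the two sides? The saddle point is central, and along the path the bonds change in one stage.

How high is the climb? The level is PBE0-D3(BJ)/def2-TZVP//B3LYP-D3(BJ)/def2-SVP in the gas phase and the energies are given in electronic energy, unless something else is named; a barrier is counted from the reactant at its lowest located minimum. For this step the calculation gives a barrier of 52.1 kcal/mol in electronic energy above the reactant at its lowest located minimum at PBE0-D3(BJ)/def2-TZVP//B3LYP-D3(BJ)/def2-SVP in the gas phase. And where does the step end? The computed endpoint comes with a 29.9 kcal/mol reaction energy in electronic energy between the separate, relaxed molecules of the two sides at PBE0-D3(BJ)/def2-TZVP//B3LYP-D3(BJ)/def2-SVP in the gas phase.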